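`CC(C)/[CH:3]=[N+:9](\C)[CH2-:5].Br[C:2]#[CH:8]>>CC(C)[C@@H:3]1[N:9](C)[CH2:5][CH:8]=[C:2]1Br`

`C/[N+:9]([CH2-:5])=[CH:3]\[C:4](C)=O.Br[C:2]#[CH:8]>>C[N:9]1[CH2:5][CH:8]=[C:2](Br)[C@@H:3]1[C:4](C)=O`

Taken from left to right as drawn, the one reaction is a 1,3-dipolar cycloaddition of an azomethine ylide to an alkyne and so is the other.

Same in both: the alkyne partner, the methyl group on N9 and the five atoms that end up in the ring. Left-hand side of each: two separate molecules. One is the ylide, with C3 double-bonded to N9, a formal plus on N9 and a formal minus on the methylene end C5. The other is the alkyne, bromine on C2 and hydrogen on C8, joined by a triple bond. Right-hand side of each: one molecule, a five-membered ring of C3, N9, C5, C8 and C2. It has two new bonds that the left-hand side lacks, C3-C2 and C5-C8. C2-C8 drops to a double bond and C3-N9 drops to a single bond. Both formal charges are gone on the right.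

The one changed group sits on C3: an isopropyl group in the isopropyl member, an acetyl group in the acetyl member, attached there through its carbonyl carbon C4. On the left C3 is the ylide carbon double-bonded to N9; on the right it is the ring carbon holding the new bond to C2. On both sides, then, the group stands directly on an atom whose bonds change.

The four numbers rest on the structures optimised at B3LYP-D3(BJ)/def2-SVP, on which the harmonic frequencies are computed at the same level; reaction energies are ranked with their signs, the more negative being the lower, and not ranked at 1.0 kcal/mol or less apart; one definition serves both members: right-hand side less left-hand side, taken between the separate, relaxed molecules of the two sides; what is compared throughout is the reaction energy at B3LYP-D3(BJ)/def2-SVP in the gas phase; in the free energies the temperature is 298.15 K and each molecule is an ideal gas at 1 atm; both reactions join two molecules into one; the entropy lost with the free motion of two molecules enters only the free energy, with a plus sign.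

The isopropyl member has a reaction energy of -97.7 kcal/mol in electronic energy, the acetyl member one of -77.5 kcal/mol: the isopropyl member is lower in reaction energy by 20.2 kcal/mol.

In free energy the isopropyl member shows a reaction energy of -79.9 kcal/mol, the acetyl member one of -62.0 kcal/mol; the two differ by 17.9 kcal/mol, with the isopropyl member the lower.

On paper, the acetyl member's reaction forwards and the isopropyl member's backwards add up to an exchange, whose energy is the acetyl member's reaction energy less the isopropyl member's.

The shifts from electronic energy to free energy are +17.8 kcal/mol (the isopropyl member) and +15.5 kcal/mol (the acetyl member); with its sign, the difference is +20.2 kcal/mol before and +17.9 kcal/mol after the change, 2.3 kcal/mol apart.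

For 545 pairs from 374 reactions of the class, the median shift of a reaction energy is 17.7 kcal/mol in size, the median change of a difference 0.7 kcal/mol; eight in ten differences change by 1.6 kcal/mol or less; 468 pairs can be ranked in electronic energy, and in free energy the ranking is unchanged in 429, reversed in none and lost, as too close, in 39; that count includes this pair.

For a pair of the class that was not counted, take the difference as it stands in electronic energy and use that value in free energy: eight pairs out of ten stay within 1.6 kcal/mol; in 429 of the 468 ranked pairs the lower member stays the same; one reaction energy alone shifts by 17.7 kcal/mol in the median, at least double the 0.7 kcal/mol of a difference; whether the harmonic treatment is right in itself, these counts do not say.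

For this pair the rule is off by 2.3 kcal/mol, a miss outside the 1.6 kcal/mol that covers eight pairs in ten; the ranking is the same both times: the isopropyl member lies lower in electronic energy and in free energy.

How often such an estimate holds was counted on some computed cases of the class; for further cases it may hold less often.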